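`[H]/[C-:6]=[N+:1](\N)C(C)=O.C[CH3:8]`

How do the bonds change when this carbon, with its single hydrogen, meets a molecule of ethane?

Start with what stands on the reacting atoms as drawn. C6 bears one hydrogen and a formal negative charge, and its only other neighbour is N1, joined to it by a double bond. N1 carries a formal positive charge and two groups besides C6: an amino group and an acetyl group, attached through its carbonyl carbon. In the other molecule, C8 is one of the two carbons of ethane. It bears a methyl group and three hydrogens, and H8 is one of those hydrogens. The whole step is drawn as `[H]/[C-:6]=[N+:1](\N)C(C)=O.C[CH3:8]>>CC(=O)[N:1](N)[CH2:6][CH2:8]C`. The steps of its class are taken from two public data sets and computed anew: those in which the same pattern of bonds between the same elements forms, breaks and changes in order.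

Now take the changes one at a time. At the ethane end, C8-H8 breaks. Both atoms of that broken bond end up on C6: C6-H8 forms, and C6-C8 forms. On the other side of C6, C6-N1 drops to a single bond. At the saddle point, C6, C8 and H8 form a three-membered ring, and C6-N1 lies outside that ring. The amino group, the acetyl group and the methyl group of ethane keep all their bonds as drawn.

What is new in the product, `C[CH2:8][CH2:6][N:1](N)C(C)=O`, is a three-carbon chain on N1, made by the new bond C6-C8. C6 now bears two hydrogens, one of them the former H8, along with N1 and C8. C8 now bears two hydrogens, and the formal charges are gone.

On geometries from B3LYP-D3(BJ)/def2-SVP throughout: electronic energies in the gas phase, with barriers from the separated molecules. This step's barrier reads 20.1 kcal/mol at M06-2X/def2-TZVP and 21.1 kcal/mol at ωB97M-V/def2-TZVP, a move by +1.0 kcal/mol. Its class, 48 steps computed alike, has a median of +1.0 kcal/mol for that change, with eight of ten from +0.1 kcal/mol to +1.9 kcal/mol: this step lies inside that span. Add the class's median to a barrier at M06-2X/def2-TZVP: in eight of ten or more of these steps the sum lay within 0.9 kcal/mol of the barrier at ωB97M-V/def2-TZVP; on a next step of the class allow for as much. For this step the sum is 21.1 kcal/mol and the barrier at ωB97M-V/def2-TZVP 21.1 kcal/mol: 0.0 kcal/mol apart, within the allowance; without the median added the miss is 1.0 kcal/mol; this step is one of the 48 steps counted.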